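Student: How high is the barrier of this step, and how far does the number differ from one level of theory to another?

Tutor: Let us begin with the drawing, `C/[CH:8]=[CH:9]/[CH:7]=[CH:1]/Cl.Fc1cc(F)cc(C[CH:4]=[O:6])c1>>C[C@H:8]1[CH:9]=[CH:7][C@@H:1](Cl)[O:6][C@H:4]1Cc1cc(F)cc(F)c1`. On the open chain, C1 carries the chlorine and C8 carries the methyl group, with C7 and C9 between them. In the other molecule, C4 is the aldehyde carbon, double-bonded to O6, and it carries a methylene group that leads on to a phenyl ring with two fluorines. Reading across the arrow, two bonds form: C8-C4 and C1-O6. The product holds a six-membered ring with O6 in it. In that ring C9-C7 rises to a double bond, while C8-C9, C7-C1 and C4-O6 each drop to a single bond. As drawn, from left to right, this step is a hetero-Diels-Alder reaction of a diene with a heterodienophile.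

The saddle point of this step and the minima on both sides were optimised at B3LYP-D3(BJ)/def2-SVP, and each other level in this answer is a single point on those geometries. At the saddle point the reacting atoms form a ring of six atoms, and its shape is endo. Two questions are open. What barrier and reaction energy belong to the geometry's own level? And what do they become when the basis set changes, or the functional?

Energies are given in electronic energy at B3LYP-D3(BJ)/def2-SVP in the gas phase and a barrier is counted from the separated molecules, unless something else is named. The calculation finds a barrier of 15.9 kcal/mol in electronic energy above the separated molecules at B3LYP-D3(BJ)/def2-SVP in the gas phase. For the step from end to end, it has a reaction energy that comes to -28.1 kcal/mol in electronic energy between the separate, relaxed molecules of the two sides at B3LYP-D3(BJ)/def2-SVP in the gas phase.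

Now change the basis set alone. The single point on the same structures has a barrier of 20.7 kcal/mol in electronic energy above the separated molecules at B3LYP-D3(BJ)/def2-TZVP//B3LYP-D3(BJ)/def2-SVP in the gas phase. Alongside it stands a reaction energy that comes to -20.6 kcal/mol in electronic energy between the separate, relaxed molecules of the two sides at B3LYP-D3(BJ)/def2-TZVP//B3LYP-D3(BJ)/def2-SVP in the gas phase. For the shift, in electronic energy in the gas phase, the change from B3LYP-D3(BJ)/def2-SVP to B3LYP-D3(BJ)/def2-TZVP//B3LYP-D3(BJ)/def2-SVP raises the barrier, counted from the separated molecules, by 4.8 kcal/mol.

Now take a second functional, on the basis set of the geometry's own level. This single point comes out with a barrier of 19.2 kcal/mol in electronic energy above the separated molecules at ωB97X-D/def2-SVP//B3LYP-D3(BJ)/def2-SVP in the gas phase. Beside it stands a reaction energy that comes to -32.8 kcal/mol in electronic energy between the separate, relaxed molecules of the two sides at ωB97X-D/def2-SVP//B3LYP-D3(BJ)/def2-SVP in the gas phase. For the shift, in electronic energy in the gas phase, the change from B3LYP-D3(BJ)/def2-SVP to ωB97X-D/def2-SVP//B3LYP-D3(BJ)/def2-SVP raises the barrier, counted from the separated molecules, by 3.3 kcal/mol.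

Keep that functional and change the basis set. The calculation now has a barrier of 23.5 kcal/mol in electronic energy above the separated molecules at ωB97X-D/def2-TZVP//B3LYP-D3(BJ)/def2-SVP in the gas phase. Its companion is a reaction energy that comes to -25.8 kcal/mol in electronic energy between the separate, relaxed molecules of the two sides at ωB97X-D/def2-TZVP//B3LYP-D3(BJ)/def2-SVP in the gas phase. Once again the shift: in electronic energy in the gas phase, the change from B3LYP-D3(BJ)/def2-SVP to ωB97X-D/def2-TZVP//B3LYP-D3(BJ)/def2-SVP raises the barrier, counted from the separated molecules, by 7.6 kcal/mol.

One functional remains, with the basis set of the level just before. Its single point has a barrier of 22.5 kcal/mol in electronic energy above the separated molecules at M06-2X/def2-TZVP//B3LYP-D3(BJ)/def2-SVP in the gas phase. With it comes a reaction energy that comes to -27.4 kcal/mol in electronic energy between the separate, relaxed molecules of the two sides at M06-2X/def2-TZVP//B3LYP-D3(BJ)/def2-SVP in the gas phase. For the shift, in electronic energy in the gas phase, the change from B3LYP-D3(BJ)/def2-SVP to M06-2X/def2-TZVP//B3LYP-D3(BJ)/def2-SVP raises the barrier, counted from the separated molecules, by 6.6 kcal/mol.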